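`N/[CH:4]=[CH:8]/[C:9](=[O:7])[OH:3]`

Notes to self, starting from the drawing: an amino group sits on C4, a hydrogen on C4 and another on C8, and at the far end C9 is the carbon of a carboxylic acid, double-bonded to O7 and single-bonded to the hydroxyl oxygen O3. The step as drawn: `N/[CH:4]=[CH:8]/[C:9](=[O:7])[OH:3]>>N[C@H:4]([OH:3])[CH:8]=[C:9]=[O:7]`. The class of this step gathers steps that start from one molecule, drawn from two public data sets and recomputed at one level, in each of which, as here, a carbon-oxygen bond forms, a carbon-oxygen bond breaks, a carbon-carbon single bond becomes a double bond and a carbon-carbon double bond becomes a single bond. Membership goes by the changing bonds and by which of them share an atom, not by what else the molecule bears; the largest member has 10 non-hydrogen atoms. The reactant is a single molecule with nothing else taking part. The amino group and the acid group stand on opposite ends of the C8-C4 double bond, trans as drawn. O3 changes partner in this step: the C9-O3 bond breaks and a new C4-O3 bond forms, which takes the hydroxyl oxygen from the acid carbon to the carbon that bears the amino group. One bond forms and one breaks. In the same step the C8-C4 double bond drops to a single bond and C9-C8 rises to a double bond. At the saddle point four of the five labelled atoms form a ring, and the other labelled atom lies outside it. The product is a ketene: C9 is now double-bonded to both C8 and O7, and C8 keeps a single hydrogen. C4 is a stereocentre as drawn, bearing the amino group, the hydroxyl group, a hydrogen and C8. Measured from the minimum at the reactant end of the path, the two barriers share one level, B3LYP-D3(BJ)/def2-SVP, which also gave geometries and harmonic frequencies; the gas counts as ideal, 1 atm, 298.15 K; in this class one molecule passes through the saddle point. A free energy of activation holds more than the electronic barrier: the changes in zero-point energy and thermal enthalpy, and the entropy change times minus the temperature. The electronic barrier of this step, 55.1 kcal/mol, becomes 54.7 kcal/mol in free energy: the correction amounts to -0.4 kcal/mol. In the 284 steps counted for this class the median correction is -2.2 kcal/mol, four in five from -3.3 kcal/mol to -0.7 kcal/mol; this step's correction lies over that range. For a further step of the class: its electronic barrier less 2.2 kcal/mol, margin 1.5 kcal/mol: enough in at least four of five counted steps. Applied here the rule yields 52.9 kcal/mol, the calculation 54.7 kcal/mol; that leaves 1.8 kcal/mol, which is outside the margin.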